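`C[S@:1](=O)[O:5][CH2:2][C:4]#[C:6]c1ncco1`

A methyl group and an unlabelled doubly bonded oxygen sit on S1 beside O5, and an oxazole ring sits on C6 of the alkyne, in the step as drawn: `C[S@:1](=O)[O:5][CH2:2][C:4]#[C:6]c1ncco1>>C[S@:1](=O)(=[O:5])[C:6](c1ncco1)=[C:4]=[CH2:2]`.

The step drawn here, read from left to right, is a [2,3] rearrangement of a propargyl sulfinate to an allenyl sulfone.

O5 links S1 to C2, a methylene carbon joined to C4, and C4 and C6 are the two carbons of the triple bond. The oxazole ring is attached to C6 through the ring carbon that lies between its nitrogen and its oxygen. C6-S1 forms, joining the sulfur to the alkyne carbon that bears the ring, and C2-O5 breaks at the methylene carbon. O5-S1 rises to a double bond, which gives the sulfur of the product two doubly bonded oxygens beside its methyl group. C4-C2 rises to a double bond, and C6-C4 drops from a triple to a double bond. C4 is the central carbon of the allene, C2 is its methylene end, and C6 is its other end, bearing both the sulfonyl group and the ring. At the saddle point, S1, O5, C2, C4 and C6 form a ring of five atoms.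

The zero of every barrier is the reactant at its lowest located minimum; nothing was optimised in a solvent model: the gas-phase geometries are kept, and the energy in such a model is computed on them as they are; the level is B3LYP-D3(BJ)/def2-SVP throughout, and the kind of energy is electronic.

In the gas phase this step's barrier is 30.1 kcal/mol; in a conductor-like polarizable continuum model of toluene it is 29.2 kcal/mol; that makes a shift of -0.9 kcal/mol.

Across the 79 steps counted in this class, the shift of the barrier has -1.0 kcal/mol as its median and -1.6 kcal/mol to -0.7 kcal/mol as the span of eight in ten; this step belongs to those counted and lies within that span.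

When a further step of the class is taken up, the estimate of the barrier in the conductor-like model of toluene is the value in the gas phase less 1.0 kcal/mol, plus or minus 0.6 kcal/mol (so far does the span reach from its median); the margin speaks of the shift alone and leaves open whether the continuum model is right; with 0.6 kcal/mol of margin on 1.0 kcal/mol, eight cases of ten share the sign of the shift, while its size runs from -1.6 kcal/mol to -0.7 kcal/mol.

This step's barrier by the rule is 30.1 kcal/mol less 1.0 kcal/mol, which is 29.1 kcal/mol; the barrier computed in the conductor-like model of toluene is 29.2 kcal/mol; the two lie 0.1 kcal/mol apart, inside the margin; the barrier in the gas phase, left as it is, lies 0.9 kcal/mol from the value computed in the conductor-like model of toluene.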